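What has to happen to the bonds in `C[CH:1]=[N+:8]=[N-:5].CC(=O)[C:2]1=[CH:3]C(=O)C=CC1=O>>CC(=O)[C@:2]12C(=O)C=CC(=O)[C@H:3]1[C@H:1](C)[N:8]=[N:5]2`, and how high is the barrier for it?

Two bonds have to be made, C1-C3 and N5-C2, and no bond has to break outright. C1-N8 drops to a single bond, and C3-C2 drops to a single bond. N8-N5 stands as a double bond in both drawings.

Take the small partner, `C[CH:1]=[N+:8]=[N-:5]`, to see where these atoms sit. C1 carries a methyl group and one hydrogen and is doubly bonded to N8, which is doubly bonded to the terminal nitrogen N5. N8 bears the formal positive charge and N5 the formal negative charge. The three atoms make a chain with C1 and N5 at its ends, and those two ends are the atoms that take up the new bonds.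

Now the other partner, `CC(=O)[C:2]1=[CH:3]C(=O)C=CC1=O`. It is a six-membered ring with two ring carbonyl groups and two carbon-carbon double bonds. C3-C2 is the double bond that reacts. C2 carries the acetyl group, C3 carries a hydrogen, and each of them is bonded to a ring carbonyl carbon.

The ends of the chain add across C3-C2: C1 joins C3, and N5 joins C2. At the transition state the reacting atoms C1, C3, C2, N5 and N8 form a ring of five atoms.

The product is `CC(=O)[C@@:2]12[N:5]=[N:8][C@@H:1](C)[C@@H:3]1C(=O)C=CC2=O`. C2 is now bonded to the acetyl carbon, a ring carbonyl carbon, C3 and N5. C3 is bonded to C1, C2, a ring carbonyl carbon and its hydrogen. C1 holds its methyl group and its hydrogen and is bonded to C3 and N8. The other carbon-carbon double bond of the six-membered ring and both ring carbonyl groups stay as they were drawn.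

Each number in a solvent rests on single points at the gas-phase geometries, in electronic energy at B3LYP-D3(BJ)/def2-SVP, and is set against the gas phase; the barrier is counted from the complex of the two partners; up to 0.5 kcal/mol counts as about the same.

The calculation finds a barrier of 4.7 kcal/mol in the gas phase.

In the conductor-like model acetonitrile lowers the barrier by 2.0 kcal/mol and toluene lowers it by 1.1 kcal/mol.

In SMD acetonitrile lowers the barrier by 1.5 kcal/mol and toluene lowers it by 0.4 kcal/mol: the second counts as about the same as in the gas phase.

Between the conductor-like model and SMD the barrier differs most for toluene: by 0.7 kcal/mol, SMD's being the higher.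

The charges are IAO charges.

The labelled atoms are C1, the carbon with the methyl group, N8 and N5 of the diazo unit, and C2 and C3 of the reacting ring double bond; at them C1-C3 and N5-C2 form, and C1-N8 and C3-C2 drop to single bonds.

The labelled atoms bear 0.19 e less charge, whatever its sign, at the transition state than at the reactant end of the path.

Take 100 steps computed alike whose labelled atoms bear over 0.10 e less charge, signs aside, at the transition state: acetonitrile in the conductor-like model lowers the barrier in 31 of them, leaves it about the same in 37 and raises it in 32; this step is among the 31 with the lower barrier; in SMD acetonitrile lowers this step's barrier.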